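Take the bonds that have to be made and broken in `CC[N+:5](=[CH2:3])[O-:6].CS(=O)(=O)/[N:9]=[CH:8]/C>>CC[N:5]1[CH2:3][C@@H:8](C)[N:9](S(C)(=O)=O)[O:6]1`. Two new bonds form, C3-C8 and O6-N9. Which bond is lost outright? As drawn, none is. C3-N5 and C8-N9 each drop to a single bond. The atoms C3, N5, O6, N9 and C8 then make up the five-membered ring of the product. The step drawn here, read from left to right, is a 1,3-dipolar cycloaddition of a nitrone to an imine. This way round is computed here as a rival to the other one; whether partners of these two kinds take it in an experiment is not said here.

The saddle point here is endo, with the reacting atoms in a ring of five. So how high is the barrier of this step? Which kind of energy do you quote, and from where do you count? Those are two separate questions, and you need an answer to each.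

For a start, what follows is electronic energy at ωB97M-V/def2-TZVP on geometries from B3LYP-D3(BJ)/def2-SVP in the gas phase wherever nothing else is named, with each barrier counted from the separated molecules. On that footing the saddle point carries a barrier in electronic energy above the separated molecules at ωB97M-V/def2-TZVP//B3LYP-D3(BJ)/def2-SVP in the gas phase that comes to 13.5 kcal/mol.

Now walk through the kinds of energy. What does zero-point energy do to that figure? You get a barrier in electronic energy with zero-point energy above the separated molecules at ωB97M-V/def2-TZVP//B3LYP-D3(BJ)/def2-SVP in the gas phase that comes to 15.7 kcal/mol. And enthalpy? The next entry is a barrier in enthalpy above the separated molecules at ωB97M-V/def2-TZVP//B3LYP-D3(BJ)/def2-SVP in the gas phase that comes to 14.9 kcal/mol. Then comes free energy, where the calculation has a barrier in free energy (harmonic, 1 atm) above the separated molecules at ωB97M-V/def2-TZVP//B3LYP-D3(BJ)/def2-SVP in the gas phase that comes to 29.7 kcal/mol. What about the low modes? You now read a barrier in free energy (low modes after Grimme, 1 atm) above the separated molecules at ωB97M-V/def2-TZVP//B3LYP-D3(BJ)/def2-SVP in the gas phase that comes to 29.9 kcal/mol.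

One choice remains. The standard state of a free energy for dissolved species is the fixed reference concentration at which every species is taken to stand when that free energy is counted. What happens on that scale? You find a barrier in free energy (harmonic, 1 M) above the separated molecules at ωB97M-V/def2-TZVP//B3LYP-D3(BJ)/def2-SVP in the gas phase that comes to 27.8 kcal/mol. With the low modes treated as before, the step has a barrier in free energy (low modes after Grimme, 1 M) above the separated molecules at ωB97M-V/def2-TZVP//B3LYP-D3(BJ)/def2-SVP in the gas phase that comes to 28.0 kcal/mol.

Now the starting point. Until now every count has begun at the separated molecules. The two partners also form a complex, a minimum of its own at the reactant end of the path. Start there, and the saddle point carries a barrier in electronic energy above the complex of the two partners at ωB97M-V/def2-TZVP//B3LYP-D3(BJ)/def2-SVP in the gas phase that comes to 23.4 kcal/mol. In free energy, that same start gives a barrier in free energy (harmonic, 1 M) above the complex of the two partners at ωB97M-V/def2-TZVP//B3LYP-D3(BJ)/def2-SVP in the gas phase that comes to 27.1 kcal/mol. How far apart do the two zeros lie? Counted from the complex of the two partners the barrier in electronic energy at B3LYP-D3(BJ)/def2-SVP in the gas phase is 14.2 kcal/mol higher than counted from the separated molecules. Keep basis-set superposition in mind: with a double-zeta basis, partners that sit close use each other's basis functions, so the complex and the saddle point both come out a few kcal/mol too low relative to the separated molecules.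

Where does the step lead? The path ends with a 10.0 kcal/mol reaction energy in electronic energy between the minima at the two ends of the path at ωB97M-V/def2-TZVP//B3LYP-D3(BJ)/def2-SVP in the gas phase. It also carries a 13.9 kcal/mol reaction energy in electronic energy between the minima at the two ends of the path at B3LYP-D3(BJ)/def2-SVP in the gas phase.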